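Question: given only the structures of `N[C:5](=[O:2])[CH2:8][N:1]1C[CH2:7]1>>N[C:5]([OH:2])=[CH2:8].C1[N:1]=[CH:7]1`, what would a forecaster expect for the barrier and the transition state of this fragmentation, and what does the calculation give?

The forecaster thought at once of a retro-ene fragmentation passing through a cyclic array of six atoms. The drawn structures set the frame. In `N[C:5](=[O:2])[CH2:8][N:1]1C[CH2:7]1` the ring nitrogen N1 carries the methylene carbon C8, which is joined to the carbonyl carbon C5. H7 sits on the ring carbon C7. On the way to `N[C:5]([OH:2])=[CH2:8]` and `C1[N:1]=[CH:7]1`, O2-H7 forms, C7-H7 breaks and C8-N1 breaks. N1-C7 rises to a double bond inside the three-membered ring, C5-C8 rises to a double bond, and C5-O2 drops to a single bond. The six reacting atoms H7, C7, N1, C8, C5 and O2 make up the ring of the transition state.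

The forecaster reasoned that the products should cost energy, since the amide would give up its carbonyl pi bond to become the enol. It reasoned that a double bond inside the small ring would add to that cost. The forecaster judged the hydrogen on the ring carbon to be strongly held and poorly activated, and it thought the carbonyl oxygen only a moderately basic acceptor. The forecaster held that donation from the amino group and the push of the lone pair on the ring nitrogen would help, but it expected neither to make up for the cost of the products. A high barrier was therefore expected. The forecaster argued that a step so costly in energy should have a late transition state. It expected the bond from carbon to hydrogen to be clearly stretched there, and it expected the bond from carbon to nitrogen to be largely broken.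

Now the calculation, geometry first. For the saddle point it gives 1.10 Å for O2-H7 and 1.53 Å for C7-H7 and 2.16 Å for C8-N1 at the transition state. The two breaking bonds start from a C7-H7 distance of 1.09 Å at the reactant end of the path and a C8-N1 distance of 1.46 Å. As for the course of the change, along the path the bonds change in one stage. To follow the electrons, the charges are IAO charges and the bond orders are of Wiberg's kind, in the IAO basis, at B3LYP-D3(BJ)/def2-SVP. The calculation finds that on average the three forming and breaking bonds stand at 70% of their change in bond order at the transition state, with a synchronicity of 0.96 at the transition state. The migrating hydrogen carries 0.14 e on H7 at the reactant end of the path and 0.28 e on H7 at the transition state.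

For the energies, energies are given in electronic energy at ωB97M-V/def2-TZVP//B3LYP-D3(BJ)/def2-SVP in the gas phase, unless something else is named, and a barrier is counted from the minimum at the reactant end of the path. Between the ends the calculation gives a reaction energy of 40.9 kcal/mol in electronic energy between the minima at the two ends of the path at ωB97M-V/def2-TZVP//B3LYP-D3(BJ)/def2-SVP in the gas phase. The climb to the saddle point comes out as a barrier of 74.6 kcal/mol in electronic energy above the minimum at the reactant end of the path at ωB97M-V/def2-TZVP//B3LYP-D3(BJ)/def2-SVP in the gas phase.

The verdicts follow, guess by guess. On the height: the blind forecast of 52.0 kcal/mol for the barrier in electronic energy above the minimum at the reactant end of the path at ωB97M-V/def2-TZVP//B3LYP-D3(BJ)/def2-SVP in the gas phase came out 22.6 kcal/mol too low. On the bond to hydrogen: the blind forecast of 1.38 Å for C7-H7 at the transition state came out 0.15 Å too short, which counts as a hit. On the exocyclic bond: the forecast of 2.08 Å for C8-N1 came out 0.08 Å too short, which counts as a hit. On the place of the saddle point along the path: the blind forecast that the transition state would be late holds: this is a late transition state.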